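Which bonds have to be made and broken in `Cl[C:3][F:1].COC(OC)[SiH:7](C)C>>COC(OC)[Si:7](C)(C)[C@H:3](Cl)[F:1]`? You have to make two bonds, C3-Si7 and C3-H7, and you have to break one, Si7-H7. As drawn, from left to right, this step is an insertion of a singlet carbene into the Si-H bond of a hydrosilane.

What are you looking at on the left of the arrow? There are two separate molecules. The first is chlorofluorocarbene, and its reacting atom is the carbene carbon C3. What sits on that carbon? You find two halogens, the fluorine F1 and a chlorine atom, and C3 has no hydrogen of its own. The second molecule is dimethoxymethyl(dimethyl)silane. Its reacting atom is the silicon Si7, which carries H7, two methyl groups and a dimethoxymethyl group.

And on the right of the arrow? You now have one molecule, (chlorofluoromethyl)(dimethoxymethyl)dimethylsilane. Does any atom leave along the way? None does: count the atoms on both sides and you find every one of them again in the product. C3 is now a stereocentre with four different groups on it, and the drawing gives that centre one defined configuration. Its hydrogen is H7, the atom that the silane carried on the left.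

Throughout this class two molecules become one; a single level serves throughout, B3LYP-D3(BJ)/def2-SVP in the gas phase, for geometries and harmonic frequencies too; both reaction energies are differences between the separate, relaxed molecules of the two sides, product side less reactant side; for the free energies every species is an ideal gas at 1 atm and 298.15 K; the entropy term is minus the temperature times the change of entropy, product side less reactant side, a plus sign for entropy lost. This step's reaction energy is -75.7 kcal/mol in electronic energy and -59.3 kcal/mol in free energy: a correction of +16.4 kcal/mol. +12.3 kcal/mol is the entropy term by itself: two freely moving molecules have become one, which trades translation and rotation for vibration; the rest of the correction, +4.1 kcal/mol, is zero-point energy and thermal enthalpy. Over 30,148 computed steps of every class in which two molecules become one (up to 28 non-hydrogen atoms), the median correction is +18.1 kcal/mol, four in five from +16.0 kcal/mol to +19.8 kcal/mol; for a similar step of a class not counted here the rule by the count of molecules says: add 18.1 kcal/mol to its electronic reaction energy; margin 2.1 kcal/mol. That count is mostly of cycloadditions, though, and a whole class of any kind can lie outside its margin, often at about 15 kcal/mol. In this class by itself 41 steps are counted: a median correction of +16.6 kcal/mol, with four in five from +15.4 kcal/mol to +18.3 kcal/mol; this step lies inside that range. The reaction energy in free energy of a further step of this class is estimated as its electronic reaction energy plus 16.6 kcal/mol, the margin being 1.7 kcal/mol, the greatest distance from the median inside that range; at least four in five of the counted steps lie within it; both margins are on the correction between the two kinds of energy, neither on the level's own error. For this step the count of molecules alone leads to -57.6 kcal/mol, the calculation to -59.3 kcal/mol: a gap of 1.7 kcal/mol, inside the count's margin of 2.1 kcal/mol. The class's rule, worked likewise: -75.7 kcal/mol plus 16.6 kcal/mol gives -59.1 kcal/mol, and that lies 0.2 kcal/mol from the computed -59.3 kcal/mol, inside the class's margin of 1.7 kcal/mol; on this step the class's rule is the closer of the two.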